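Two bonds must be made in `CCC[C:4]#[N+:5][N-:3]C.N#CC[N:7]=[CH2:6]>>CCC[C:4]1=[N:5][N:3](C)[CH2:6][N:7]1CC#N`: C4-N7 and N3-C6 form. C4-N5 drops from a triple to a double bond, N7-C6 drops to a single bond, and the formal charges on N5 and N3 disappear. A ring of five atoms results, holding C4, N5, N3, C6 and N7. The propyl group stays on C4, the methyl group on N3 and the cyanomethyl group on N7. The step drawn here, read from left to right, is a 1,3-dipolar cycloaddition of a nitrile imine to an imine.

The barrier of this step can be quoted as several numbers, each correct for its own definition. How high does the saddle point stand above the complex of the two partners? How far does that figure move with the kind of energy, with the level of theory and with the medium?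

Here the level is ωB97M-V/def2-TZVP//B3LYP-D3(BJ)/def2-SVP in the gas phase, energies are told in electronic energy and a barrier is measured from the complex of the two partners, save where something else is named. Bare electronic energy comes first, and the calculation finds a barrier of 9.2 kcal/mol above the complex of the two partners, in electronic energy at ωB97M-V/def2-TZVP//B3LYP-D3(BJ)/def2-SVP in the gas phase. With zero-point energy included, the step has a barrier of 9.7 kcal/mol above the complex of the two partners, in electronic energy with zero-point energy at ωB97M-V/def2-TZVP//B3LYP-D3(BJ)/def2-SVP in the gas phase.

Enthalpy is the next kind of energy to consider. The enthalpy of activation is the difference in enthalpy between the saddle point and its starting point, the electronic energy difference corrected for zero-point and thermal energy. The step then has a barrier of 8.6 kcal/mol above the complex of the two partners, in enthalpy at ωB97M-V/def2-TZVP//B3LYP-D3(BJ)/def2-SVP in the gas phase.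

What does free energy make of the same saddle point? The step carries a barrier of 12.4 kcal/mol above the complex of the two partners, in free energy (harmonic, 1 atm) at ωB97M-V/def2-TZVP//B3LYP-D3(BJ)/def2-SVP in the gas phase. How far does the treatment of low modes move this figure? The computed value is a barrier of 11.2 kcal/mol above the complex of the two partners, in free energy (low modes after Grimme, 1 atm) at ωB97M-V/def2-TZVP//B3LYP-D3(BJ)/def2-SVP in the gas phase. And the standard state? The step has a barrier of 11.2 kcal/mol above the complex of the two partners, in free energy (low modes after Grimme, 1 M) at ωB97M-V/def2-TZVP//B3LYP-D3(BJ)/def2-SVP in the gas phase.

What happens when the method changes and the structures stay as they are? Keeping the structures of the saddle point and of the minima on both sides as B3LYP-D3(BJ)/def2-SVP gave them, the barrier in electronic energy above the complex of the two partners in the gas phase is 8.1 kcal/mol at B3LYP-D3(BJ)/def2-SVP, 9.9 kcal/mol at B3LYP/6-31G(d), 9.1 kcal/mol at B3LYP-D3(BJ)/def2-TZVP, 8.4 kcal/mol at M06-2X/6-31G(d) and 9.2 kcal/mol at ωB97M-V/def2-TZVP. One of these values can be placed against the first one. In electronic energy in the gas phase, the change from B3LYP-D3(BJ)/def2-SVP to B3LYP/6-31G(d)//B3LYP-D3(BJ)/def2-SVP raises the barrier, counted from the complex of the two partners, by 1.8 kcal/mol.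

Does a continuum medium move the saddle point relative to the complex? The barrier, counted from the complex of the two partners, moves by 0.3 kcal/mol on the way from the gas phase into the SMD (solvation model based on density) continuum model of acetonitrile, at B3LYP-D3(BJ)/def2-SVP, in electronic energy: the two values count as about the same. Likewise, the barrier, counted from the complex of the two partners, moves by 0.4 kcal/mol on the way from the gas phase into the SMD (solvation model based on density) continuum model of toluene, at B3LYP-D3(BJ)/def2-SVP, in electronic energy: the two values count as about the same.

Where does the step lead? The path ends with a reaction energy of -57.1 kcal/mol between the minima at the two ends of the path, in electronic energy at ωB97M-V/def2-TZVP//B3LYP-D3(BJ)/def2-SVP in the gas phase. The step also shows a reaction energy of -52.3 kcal/mol between the minima at the two ends of the path, in electronic energy at B3LYP-D3(BJ)/def2-SVP in the gas phase.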